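`[Au+:3]<-1(<-[C:2]2N(C=CN2c2c(C(C)C)cccc2C(C)C)c2c(cccc2C(C)C)C(C)C)<-[C:4](C)#[C:1]1c1c([NH2:5])ccc(Oc2ncnc3sccc23)c1`

A: The organic partner is a propynyl aniline, held side-on by Au3 through C1 and C4 of its alkyne: `[Au+:3]<-1(<-[C:2]2N(C=CN2c2c(C(C)C)cccc2C(C)C)c2c(cccc2C(C)C)C(C)C)<-[C:4](C)#[C:1]1c1c([NH2:5])ccc(Oc2ncnc3sccc23)c1>>[Au:3]([C:1]1c2cc(Oc3ncnc4c3ccs4)ccc2[NH2+:5][C:4]=1C)<-[C:2]1N(C=CN1c1c(C(C)C)cccc1C(C)C)c1c(cccc1C(C)C)C(C)C`.

B: What else sits on the metal?

A: At the start Au3 carries a bis(diisopropylphenyl) imidazolylidene carbene. The amine N5 stands on the aryl carbon beside the one carrying C1, and an ether oxygen on the same ring links a fused thiophene and pyrimidine unit.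

B: The neural network potential OrbMol v2 provided energies and coordinates.

A: What kind of step is this?

B: The step is the attack of an ortho heteroatom on an aryl alkyne bound to gold. As drawn, C4-N5 forms, and Au3-C4 breaks. The end form carries Au3 on C1 of a new ring built from N5, C4, C1 and two aryl carbons, with the methyl still on C4 and two hydrogens on N5.

A: This is a single step of the cycle, from a complex treated as already formed.

B: The system holds a single positive charge overall, and no counterion was included.

A: The forecaster saw the structures, the type of step, the method and a remark on the start, and no number. The forecaster reasoned that the strongly donating carbene C2 left gold less electrophilic than a bare cation, yet still able to polarise the alkyne well. It saw the methyl on C4 stabilising positive charge there, while the aryl on C1 was tied to the nucleophile, and it concluded that N5 had to reach C4 in an endo closure with both alkyne carbons in the ring. The forecaster judged that geometry awkward, for the alkyne had to bend considerably and the nitrogen lone pair had to twist out of conjugation with the aromatic ring. It gave the remote heteroaryl ether only a mild electronic role. With aniline nitrogen a modest nucleophile and ring strain building early, it settled on a middling barrier. It pictured a fairly central to slightly early saddle point, with gold slipping towards C1 ahead of the new bond. It then set the new sigma bond and the strong gold-vinyl bond against an ammonium nitrogen stripped of aniline conjugation, with nothing around it to stabilise the charge, and it looked for only mild exothermicity.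

B: How did the forming bond behave?

A: At the transition state C4-N5 is 2.30 Å, in the second minimum 1.52 Å. The forecast of 2.02 Å for C4-N5 at the saddle came out 0.28 Å too short.

B: And the breaking one?

A: Au3-C4 moves from 2.24 Å through 2.73 Å at the saddle to 3.07 Å. The guess for Au3-C4 in the transition structure, 2.75 Å, ended up 0.02 Å too long.

B: What did C1 do meanwhile?

A: Au3-C1 passes from 2.23 Å through 2.08 Å in the transition state to 2.04 Å. The angle Au3-C1-C4 is 74° in the first minimum, 107° in the transition state and 130° in the second minimum. C1-C4 stands at 1.26 Å in the transition state, against 1.23 Å in the first minimum and 1.33 Å in the second minimum.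

B: And the carbene?

A: Au3-C2 is 2.03 Å in the first minimum, 2.03 Å at the saddle point and 2.05 Å in the second minimum. The angle C2-Au3-C1 goes from 175° at the saddle to 177° in the second minimum.

B: OrbMol v2 was fitted to ωB97M-V/def2-TZVPD, and a small network taught at that level on like steps corrected the electronic energies.

A: The electronic energies hold no zero-point energy.

B: Counting starts at the starting form, in gas-phase electronic energy.

A: The step has to cross a 14.4 kcal/mol barrier.

B: The path was followed from one initial conformer.

A: On the barrier the forecaster said 14.0 kcal/mol, which is 0.4 kcal/mol too low. The step ends 5.5 kcal/mol below its start. The forecast of -10.0 kcal/mol for end minus start ended up 4.5 kcal/mol too low.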